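At the saddle point of this step, which has travelled further: the bond that breaks or the bond that forms? The step as drawn is `C[S@:7](=O)[O:4][CH2:2][C:1](c1ccncc1)=[CH2:5]>>C[S@@:7](=O)([CH2:5][C:1](c1ccncc1)=[CH2:2])=[O:4]`.

The step drawn here, read from left to right, is a [2,3] rearrangement of an allyl sulfinate to an allyl sulfone.

In the reactant, S7 bears a methyl group, an oxygen drawn double and O4. O4 is joined to the methylene carbon C2, and C2 to C1. C1 carries the pyridine ring and is drawn double to the methylene end C5. Two bonds have to change partners: C5-S7 forms and C2-O4 breaks. The drawing also demands a shift of the double bond: C1-C2 rises to a double bond, C5-C1 drops to a single bond, and O4-S7 rises to a double bond. The pyridine ring stays on C1, the central carbon of the three-carbon unit, and the methyl group stays on S7. The reacting atoms S7, O4, C2, C1 and C5 form a ring of five atoms at the transition state. Does sulfur reach C5 while O4 still holds on to C2? Does the charge on O4 and S7 shift on the way, and how high is the climb?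

By bond order is meant the Wiberg bond order in the IAO basis, by charge the IAO charge, at B3LYP-D3(BJ)/def2-SVP.

The optimised saddle point has lengths of 2.53 Å for C5-S7 and 2.05 Å for C2-O4 at the transition state. Beside these distances stand a C2-O4 distance of 1.43 Å at the reactant end of the path and a C5-S7 distance of 1.84 Å at the product end of the path. How far has each bond come? C5-S7 has made 30% of its change in bond order at the transition state, and C2-O4 has made 60% of its change in bond order. As for the sequence, along the path C5-S7 lags behind C2-O4, with a synchronicity of 0.67 at the transition state. The structure has a single imaginary frequency of 342i cm-1, and C2-O4 makes up 84% of the stretching of the two forming and breaking bonds in the imaginary mode. The allyl carbons at this point show a bond order of 1.38 for C1-C2 at the transition state and a bond order of 1.46 for C5-C1.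

Where does the structure lie between the two ends? The saddle point is central, and the two forming and breaking bonds have made 45% of their change in bond order on average at the transition state. Along the path the bonds change in one stage.

What happens to the charge as C2-O4 stretches? The reactant end has a charge of -0.57 e on O4 at the reactant end of the path and a charge of 1.23 e on S7. The saddle point has a charge of -0.75 e on O4 at the transition state and a charge of 1.44 e on S7.

How high is the climb, and where does it end? Read every energy as electronic energy at ωB97M-V/def2-TZVP on geometries from B3LYP-D3(BJ)/def2-SVP in the gas phase unless the sentence names something else, and every barrier as measured from the reactant at its lowest located minimum. The step has to clear a barrier of 36.9 kcal/mol in electronic energy above the reactant at its lowest located minimum at ωB97M-V/def2-TZVP//B3LYP-D3(BJ)/def2-SVP in the gas phase. The path then arrives at a reaction energy of -10.5 kcal/mol in electronic energy between the reactant and the product, each at its lowest located minimum at ωB97M-V/def2-TZVP//B3LYP-D3(BJ)/def2-SVP in the gas phase.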